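`[CH2:2]=[S+:1][O-:9].N#C[C:4]#[C:8]C#N`

Let us begin with the one thing we have changed: the group on C2. In the hydrogen member, `[CH2:2]=[S+:1][O-:9]`, C2 carries two hydrogens; in the cyanomethyl member, `N#CCC(CC#N)=[S+][O-]`, it carries two cyanomethyl groups. Everything else stays put, and both meet the same partner, `N#CC#CC#N`. We write the step out for the cyanomethyl member: `N#CC[C:2](CC#N)=[S+:1][O-:9].N#C[C:4]#[C:8]C#N>>N#CC[C:2]1(CC#N)[S:1][O:9][C:8](C#N)=[C:4]1C#N`.

Now look at where the change sits. C2 is itself a reacting atom, and the groups stand directly on it. C2-C4 forms at that atom, O9-C8 forms at the opposite end, C4-C8 drops to a double bond, and C2-S1 drops to a single bond. The five atoms C2, S1, O9, C8 and C4 end up in one ring. That leaves us some questions for the board. What do the groups on C2 do to the barrier? Does the bond at C2 respond? And what about the bond at the opposite end?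

We need energies from here on. The level is ωB97M-V/def2-TZVP//B3LYP-D3(BJ)/def2-SVP in the gas phase and the energies are given in electronic energy, unless something else is named; a barrier is counted from the separated molecules. For the barrier itself, going from the hydrogen member to the cyanomethyl member raises the barrier in electronic energy above the separated molecules at ωB97M-V/def2-TZVP//B3LYP-D3(BJ)/def2-SVP in the gas phase by 1.8 kcal/mol, from 18.9 kcal/mol to 20.7 kcal/mol.

Now we turn to the saddle points, and we start at the atom that bears the group, with C2-C4. How long is this bond at each saddle point? C2-C4 at the transition state of the hydrogen member, 2.24 Å, is shorter than that bond at the transition state of the cyanomethyl member, 2.38 Å. We also want to follow each bond's progress, and by bond order is meant the Wiberg bond order in the IAO basis, at B3LYP-D3(BJ)/def2-SVP. With that in hand, the share of its change in bond order that C2-C4 has made at the transition state of the hydrogen member, 33%, is larger than that at the transition state of the cyanomethyl member, 27%.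

Then we walk across the board to the opposite end and take O9-C8. O9-C8 at the transition state of the cyanomethyl member, 1.94 Å, is shorter than that bond at the transition state of the hydrogen member, 2.10 Å. Its progress comes next: the share of its change in bond order that O9-C8 has made at the transition state of the cyanomethyl member, 34%, is larger than that at the transition state of the hydrogen member, 27%.

Where do the saddle points stand on the path? The transition state is early in both members. And where does the step end, once the ring is closed? The reaction energy in electronic energy between the separate, relaxed molecules of the two sides at ωB97M-V/def2-TZVP//B3LYP-D3(BJ)/def2-SVP in the gas phase for the hydrogen member, -53.7 kcal/mol, is lower than that for the cyanomethyl member, -51.8 kcal/mol. For the two members we also have a second pair of barriers: the barrier in electronic energy above the separated molecules at B3LYP-D3(BJ)/def2-SVP in the gas phase for the hydrogen member, 10.3 kcal/mol, is lower than that for the cyanomethyl member, 11.4 kcal/mol.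

One question remains on the board. How does the O9-C8 distance at the transition state go with the barrier?

In this pair the lower barrier in electronic energy above the separated molecules at ωB97M-V/def2-TZVP//B3LYP-D3(BJ)/def2-SVP in the gas phase goes with the longer O9-C8 distance at the transition state.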